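What do the structures show, before any energy is named? The step as drawn is `N(C(/C=C/C[N:2]1CCN(C)CC1)=O)c1ccccc1.C(=C)[CH2:7][Br:1]>>C1C[N+:2]([CH2:7]C=C)(C/C=C/C(=O)Nc2ccccc2)CCN1C.[Br-:1]`. In the substrate, N2 is bonded to three carbons: two in a ring and a methylene next to a carbon-carbon double bond, with an amide group further along that chain. In the allyl bromide, C7 carries Br1 and a vinyl group. In the product, N2 bears four carbons and a formal positive charge, and Br1 stands alone as bromide. So N2-C7 forms and C7-Br1 breaks.

As drawn, the step is a substitution of halide by a tertiary amine.

A sceptic hears "the barrier" and wants to know three things. How high is it? In which kind of energy is it given? And from which zero is it counted?

Before any number, the convention has to be plain: the zero is the isolated molecules, in gas-phase electronic energy, where nothing else is named. The source of both geometries and energies is a neural network potential, OrbMol v2.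

On that footing the step has a 17.5 kcal/mol barrier above the separated molecules, in electronic energy. The barrier comes from one initial conformer.

Is a bare electronic energy the right quantity to quote? What has to be known next is what the vibrations contribute. In the treatment of low modes after Grimme, each vibration's entropy lies between that of a harmonic oscillator and that of a free rotor, the softer vibrations standing closer to the rotor, while zero-point energy and enthalpy stay harmonic. With that treatment the computation yields a 32.6 kcal/mol barrier above the separated molecules, in free energy (low modes after Grimme, 1 atm and 298 K). Put as a shift, on the scale of free energy, the barrier counted from the separate molecules is 15.1 kcal/mol higher than in electronic energy.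

That leaves the zero. Do the two partners count as apart, or as a pair in contact? The pair gives the step a 26.0 kcal/mol barrier above the two partners' complex, in electronic energy. Set beside the earlier count, counting from the partners' complex instead of the separated molecules adds 8.5 kcal/mol to the electronic barrier. And what does the pair give once vibrations enter? The answer is a 27.6 kcal/mol barrier above the two partners' complex, in free energy. The potential imitates ωB97M-V/def2-TZVPD.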